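`C[C:7]1=[CH:4][CH:5]=[CH:3]C1.C[CH:9]=[O:2]>>C[C@@:7]12C[C@@H:3]([CH:5]=[CH:4]1)[O:2][C@@H:9]2C`

`C[C:7]1=[CH:4][CH:5]=[CH:3]C1.FC(F)(F)[CH:9]=[O:2]>>C[C@@:7]12C[C@@H:3]([CH:5]=[CH:4]1)[O:2][C@@H:9]2C(F)(F)F`

The pair shown is made of two reactions of a single class: from left to right as drawn, a hetero-Diels-Alder reaction of a diene with a heterodienophile each time.

The two structures differ at a single position: the group on C9 is methyl in the methyl member and trifluoromethyl in the trifluoromethyl member. The left-hand side of each reaction holds two separate molecules. One is a ring of five carbon atoms with double bonds between C7 and C4 and between C5 and C3, a methylene carbon linking C3 back to C7, and a methyl group on C7. The other is an aldehyde whose carbon, C9, is doubly bonded to O2. The right-hand side of each reaction holds one bicyclic molecule, in which a ring of six atoms, C7, C4, C5, C3, O2 and C9, is bridged between C7 and C3 by the methylene carbon. For both members, C7-C9 forms and C3-O2 forms. C7-C4 drops to a single bond, C5-C3 drops to a single bond, and C9-O2 drops to a single bond; C4-C5 rises to a double bond. The changed group stands directly on an atom whose bonds change: on the left-hand side it is attached to C9 beside the double bond to O2, and on the right-hand side to C9 as a ring atom bonded to C7 and O2.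

Two reaction energies within 1.0 kcal/mol of each other are too close to call; otherwise the more negative one is named as the lower; gas phase and electronic energy are common to the four reaction energies; at neither level is a structure relaxed again: reactants and products stand as optimised at B3LYP-D3(BJ)/def2-SVP; both reaction energies are defined alike: the difference between the separate, relaxed molecules of the two sides, with the left-hand side subtracted. The reaction energies at B3LYP-D3(BJ)/def2-SVP are -7.5 kcal/mol (the methyl member) and -18.6 kcal/mol (the trifluoromethyl member); the two differ by 11.1 kcal/mol, with the trifluoromethyl member the lower. The methyl member's reaction energy at B3LYP-D3(BJ)/def2-TZVP amounts to -1.5 kcal/mol, the trifluoromethyl member's to -10.7 kcal/mol; the two differ by 9.2 kcal/mol, with the trifluoromethyl member the lower. On paper, the trifluoromethyl member's reaction forwards and the methyl member's backwards add up to an exchange, whose energy is the trifluoromethyl member's reaction energy less the methyl member's. The methyl member's reaction energy shifts by +6.0 kcal/mol between B3LYP-D3(BJ)/def2-SVP and B3LYP-D3(BJ)/def2-TZVP; the trifluoromethyl member's shifts by +7.9 kcal/mol; with its sign, the difference is -11.1 kcal/mol before and -9.2 kcal/mol after the change, 1.9 kcal/mol apart. The count for this class covers 527 pairs built from 530 reactions: signs aside, the median is 6.7 kcal/mol for a reaction energy's shift and 0.4 kcal/mol for a difference's change, and 1.0 kcal/mol bounds the change in eight pairs out of ten; of 381 pairs with a lower member at B3LYP-D3(BJ)/def2-SVP, that member is still the lower at B3LYP-D3(BJ)/def2-TZVP in 360, the other one in 2, and the call is too close in 19; this pair is part of that count. For a pair of the class that was not counted, take the difference as it stands at B3LYP-D3(BJ)/def2-SVP and use that value at B3LYP-D3(BJ)/def2-TZVP: eight pairs out of ten stay within 1.0 kcal/mol; the lower member stays the lower in 360 of 381 pairs that can be ranked; the 0.4 kcal/mol of a difference compares with 6.7 kcal/mol for a reaction energy on its own: at least double; whether either level is right in itself, these counts do not say. Held against that rule, this pair's difference changes by 1.9 kcal/mol, outside the rule's 1.0 kcal/mol; at B3LYP-D3(BJ)/def2-SVP as at B3LYP-D3(BJ)/def2-TZVP, the lower reaction energy belongs to the trifluoromethyl member.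

How often such an estimate holds was counted on some computed cases of the class; for further cases it may hold less often.

The reaction energies are better taken from ωB97M-V/def2-TZVP, which on the same geometries gives -10.4 kcal/mol for the methyl member and -20.4 kcal/mol for the trifluoromethyl member.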